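`c1(Oc2ccc(cc2C)C)ccccc1-c1nc(NC(c2ccc(cc2)-[c:3]2[n:4][n:6][c:1]([n:11][n:8]2)C)=O)sc1.C1[CH:5]=[CH:9]C1`

C3-C9 and C1-C5 have to form in `c1(Oc2ccc(cc2C)C)ccccc1-c1nc(NC(c2ccc(cc2)-[c:3]2[n:4][n:6][c:1]([n:11][n:8]2)C)=O)sc1.C1[CH:5]=[CH:9]C1>>c1(NC(=O)c2ccc([C@@:3]34[N:8]=[N:11][C@@:1]([C@H:5]5CC[C@@H:9]35)([N:6]=[N:4]4)C)cc2)nc(-c2c(cccc2)Oc2ccc(C)cc2C)cs1`. These new bonds join the ring carbons C3 and C1 of the substrate to the alkene carbons C9 and C5 of the cyclobutene. What else has to change? In the product, C9-C5 drops to a single bond. Each of C3-N4, C3-N8, N6-C1 and C1-N11 turns into a single bond as well, while N4-N6 and N11-N8 each rise to a double bond.

The reaction is a cycloaddition of an alkene to a tetrazine, as far as the bicycle that still holds nitrogen.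

What sits on the reacting atoms? C3 carries the benzene ring that leads, through its para position and the amide group, to the rest of the substrate. C1 carries a methyl group. C9 and C5 each carry one hydrogen and belong to the ring of the cyclobutene.

Three things have to be known. With a benzene ring on one side and a methyl group on the other, do C3-C9 and C1-C5 reach the same length at the transition state? Which partner gives electrons to the other? And what does the step cost? Both geometries and energies were computed with the neural network potential OrbMol v2. The potential approximates ωB97M-V with def2-TZVPD. A small network trained on like steps at the potential's target DFT level corrected both geometries and energies.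

Take the lengths. C3-C9 in the transition state, 2.18 Å, is longer than C1-C5, 2.12 Å. For scale, the calculation shows C3-C9 of length 1.55 Å at the product end of the path and C1-C5 at 1.54 Å at the product end of the path.

Distance alone leaves open how much bonding each contact carries, so a second measure is needed. Here GFN2-xTB yielded charges and Wiberg bond orders. The two new contacts show a C3-C9 bond order of 0.27 at the transition state and a C1-C5 bond order of 0.31.

What of the bonds that are present in the reactants? The alkene carbons share a C9-C5 bond order of 1.53 at the saddle point. Around C3 the ring has a C3-N4 bond order of 1.23 and a C3-N8 bond order of 1.24. Around C1 it has an N6-C1 bond order of 1.23 and a C1-N11 bond order of 1.23. The two nitrogen pairs show an N4-N6 bond order of 1.54 and an N11-N8 bond order of 1.54.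

Now the direction of electron flow between the partners. The cyclobutene has given up electron density at the transition state, and the substrate has taken up electron density at the transition state.

That leaves the cost of the step, and the energy of the product side.

The measure is gas-phase electronic energy, from the isolated molecules.

The computed step has a barrier of 8.2 kcal/mol. For the step as a whole there is a reaction energy of -29.8 kcal/mol between the separate, relaxed molecules of the two sides. A single starting conformer stands behind the barrier.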